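How does the step `Cl[C:4][CH2:7]c1ncco1>>Cl/[CH:4]=[CH:7]/c1ncco1` run, and what does it cost?

Start with the bonds. H7-C4 has to form, and H7-C7 has to break. C7-C4 rises to a double bond. As drawn, from left to right, this step is a 1,2-shift of hydrogen in a singlet carbene.

Now look at what sits on the reacting atoms. In the reactant, C4 is bonded only to the chlorine and to C7. C7 carries H7, a second hydrogen and a five-membered ring holding oxygen and nitrogen, attached through the ring carbon between those two atoms. So H7 travels from one carbon to its neighbour.

That leaves several open questions. Which carbon is H7 closer to at the transition state? How far has each bond changed? Where does electron density go as H7 crosses? How high is the barrier?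

The two end structures give the yardsticks: the reactant has H7-C7 measuring 1.11 Å at the reactant end of the path, and the product has H7-C4 measuring 1.09 Å at the product end of the path. Between those ends, H7-C7 at the transition state, 1.29 Å, is shorter than H7-C4, 1.35 Å.

To judge progress, we need bond orders. Charges are IAO charges and bond orders are Wiberg bond orders in the IAO basis, at B3LYP-D3(BJ)/def2-SVP. H7 is held by both carbons, with an H7-C4 bond order of 0.42 at the transition state and an H7-C7 bond order of 0.47. The carbon pair carries a C7-C4 bond order of 1.40. H7-C4 stands at 42% of its change in bond order, and H7-C7 stands at 46% of its change in bond order. H7-C7 and H7-C4 are about equally far along at the transition state. The transition state is central, and along the path the bonds change in one stage.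

Next, follow the charge on the two carbons. The reactant has -0.28 e on C7 at the reactant end of the path and -0.13 e on C4. The transition state has -0.15 e on C7 at the transition state and -0.27 e on C4.

That brings us to the energy. The setting, unless another is named: free energy (harmonic, 1 M), ωB97M-V/def2-TZVP//B3LYP-D3(BJ)/def2-SVP, the gas phase, with a barrier measured from the minimum at the reactant end of the path. For this step the calculation gives a barrier of 10.4 kcal/mol above the minimum at the reactant end of the path, in free energy (harmonic, 1 M) at ωB97M-V/def2-TZVP//B3LYP-D3(BJ)/def2-SVP in the gas phase. The step ends with a reaction energy of -58.8 kcal/mol between the minima at the two ends of the path, in free energy (harmonic, 1 M) at ωB97M-V/def2-TZVP//B3LYP-D3(BJ)/def2-SVP in the gas phase.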